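The forecaster saw only the drawn structures, the list of bonds that change, and the setting of the calculation; it saw no energy, no length and no bond order. The reaction is `O=[c:6]1[n:7][cH:9][nH:8][cH:2][cH:4]1>>[CH:4]#[CH:2].O=[C:6]=[N:7][CH:9]=[NH:8]`. The reactant `O=[c:6]1[n:7][cH:9][nH:8][cH:2][cH:4]1` is a ring of six atoms that bears an oxygen on C6. Between the reactant and the products C6-C4 breaks and C2-N8 breaks. The unit of C4 and C2 becomes `C#C`, and the chain made of N8, C9, N7 and C6 with its oxygen becomes `N=CN=C=O`. At the saddle point the reacting atoms form a ring of six atoms.

The forecaster reasoned that the conjugated ring of the reactant has a stabilisation that the products would lack. It thought that the two-carbon product should be a costly fragment, and that the cumulated carbonyl of the open-chain product would repay only part of this cost. The step was expected to be strongly endothermic. The forecaster assumed that the reverse reaction should need a barrier of its own. The forward barrier was expected to be the reaction energy with that reverse barrier on top of it. The forecaster concluded that a step so endothermic should have a late transition state, and that both breaking bonds would be greatly stretched there. The forecaster argued that C6 should be a strong electrophile, so that C6-C4 might stay somewhat shorter. Against this it reasoned that bonds between carbon and nitrogen should be intrinsically shorter at such transition states than bonds between two carbons. The forecaster judged that N8 would release C2 more readily, and it expected C2-N8 to be the slightly longer of the two distances.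

The data set of Grambow, Pattanaik and Green reports no path followed down from this saddle point; it checked that the motion of the imaginary mode fits the bonds that change. The saddle point and the energies at ωB97X-D3/def2-TZVP are the set's: electronic energies in the gas phase, each side as the set optimised it, the molecules of a side together as one complex. Ours, at B3LYP-D3(BJ)/def2-SVP on the set's geometries, are the bond orders (Wiberg, IAO basis), the IAO charges and any energy named at that level.

The geometry comes first. The optimised ring has a C6-C4 distance of 1.47 Å in the reactant, and at the saddle point the same pair of atoms shows a C6-C4 distance of 2.03 Å at the transition state. For this carbon-carbon distance, the forecast of 2.10 Å for C6-C4 came out 0.07 Å too long, which counts as a hit. The other breaking bond joins the ring nitrogen that bears a hydrogen to C2. The calculation finds a C2-N8 distance of 1.37 Å in the reactant and a C2-N8 distance of 2.15 Å at the transition state. The forecast of 2.20 Å for C2-N8 came out 0.05 Å too long, which counts as a hit.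

The bond orders describe the same picture in another measure. On the two breaking bonds, the bond order of C6-C4 at the transition state, 0.34, and that of C2-N8, 0.30, are about the same. The two-carbon unit has a bond order of 2.49 for C4-C2 at the transition state. In the chain that remains, the computed values are a bond order of 1.58 for C6-N7, a bond order of 1.27 for C9-N7 and a bond order of 1.66 for N8-C9. Two charges belong to this picture as well. The nitrogen appears as N8 with a charge of -0.25 e in the reactant and as N8 with a charge of -0.43 e at the transition state. The carbonyl carbon appears as C6 with a charge of 0.40 e in the reactant and as C6 with a charge of 0.51 e at the transition state. The saddle point carries a single imaginary frequency of 680i cm-1.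

How far has each breaking bond come at the saddle point? Bond by bond, C6-C4 has made 68% of its change in bond order at the transition state, and C2-N8 has made 76% of its change in bond order. As a mean, the two breaking bonds have made 72% of their change in bond order on average. On the position of the saddle point between the two sides, the blind forecast that the transition state would be late holds: the saddle point is late.

The energies come next. Between the two sides the data set has a reaction energy of 58.2 kcal/mol. The way back meets a reverse barrier above the products' complex that comes to 29.7 kcal/mol. In the forward direction the ring faces an 87.8 kcal/mol barrier above the reactant. As to this height, the blind forecast of 88.0 kcal/mol for the barrier came out 0.2 kcal/mol too high, which counts as a hit.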